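`Clc1cccc([C:1]([CH2:9][CH2:7][CH:5]=[CH2:6])=[CH2:2])c1`

We have `C=CCCC(=C)c1cccc(Cl)c1` on the board, and we start with what sits on the reacting atoms. C1 carries the meta-chlorophenyl ring and a double bond to the methylene end C2. Its other neighbour is the methylene C9, and C9 is joined to the methylene C7. C7 stands next to C5, which bears only a hydrogen and a double bond to the methylene end C6. The six atoms C2, C1, C9, C7, C5 and C6 make one chain with a double bond at each end, and the aryl group sits on an inner carbon of that chain.

With labels, the change reads `Clc1cccc([C:1]([CH2:9][CH2:7][CH:5]=[CH2:6])=[CH2:2])c1>>Clc1cccc([C:1](=[CH2:9])[CH2:2][CH2:6][CH:5]=[CH2:7])c1`. C6-C2 forms and C7-C9 breaks. C5-C7 and C9-C1 each rise to a double bond, while C6-C5 and C1-C2 each drop to a single bond. Read without its labels, the product has the aryl group on C1 again, and its plain drawing is that of the reactant.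

Where, then, is the fork? Both paths share this list of bonds, and in each the reacting atoms form a ring of six atoms. The paths go by two names, boat and chair.

The forecaster reasoned that the aryl group would lower both barriers roughly equally. The forecaster pictured the chair with its two allyl-like fragments staggered and with C1 and C5 kept apart. The forecaster pictured the boat with the two fragments lying over one another. In the boat C1 and C5 would come close in an antibonding contact, and the methylene ends would eclipse. The forecaster argued that the aryl group on C1 would add to the boat penalty if anything. Donation from the ring might shrink the difference somewhat, but the forecaster judged that effect to be small for a meta chlorine. The forecaster expected that the chair transition state would lie well below the boat.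

For the energies from here on, barriers are counted from the reactant at its lowest located minimum; unless something else is named they are given in electronic energy, in the gas phase, at ωB97M-V/def2-TZVP//B3LYP-D3(BJ)/def2-SVP. The blind forecast that the chair path would have the lower barrier holds: the barrier in electronic energy above the reactant at its lowest located minimum at ωB97M-V/def2-TZVP//B3LYP-D3(BJ)/def2-SVP in the gas phase on the boat path, 44.3 kcal/mol, is higher than that on the chair path, 36.3 kcal/mol. On the size of the separation between the paths, the blind forecast of 7.0 kcal/mol for the gap by which the chair path would lie below the other, both barriers taken in electronic energy above the reactant at its lowest located minimum at ωB97M-V/def2-TZVP//B3LYP-D3(BJ)/def2-SVP in the gas phase, came out 1.0 kcal/mol too small, which counts as a hit.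

In the calculation, the barrier in electronic energy above the reactant at its lowest located minimum at ωB97M-V/def2-TZVP//B3LYP-D3(BJ)/def2-SVP in the gas phase of the chair path lies 8.0 kcal/mol below that of the boat path. The chair path is favoured over the boat path, of the paths computed. We also write down a second pair of barriers: the barrier in electronic energy above the reactant at its lowest located minimum at B3LYP-D3(BJ)/def2-SVP in the gas phase on the boat path, 38.0 kcal/mol, is higher than that on the chair path, 29.8 kcal/mol. Both paths join one drawn reactant to one drawn product. The reaction energy in electronic energy between the separate, relaxed molecules of the two sides at ωB97M-V/def2-TZVP//B3LYP-D3(BJ)/def2-SVP in the gas phase on the boat path, 0.0 kcal/mol, and that on the chair path, 0.0 kcal/mol, are about the same.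

Now we turn to the bonds at the two saddle points, and bond orders are Wiberg bond orders in the IAO basis, at B3LYP-D3(BJ)/def2-SVP. The transition state is central in both paths. The mean share of their change in bond order that the two forming and breaking bonds have made at the boat transition state, 50%, and that at the chair transition state, 49%, are about the same. We take the boat path bond by bond: C6-C2 stands at 44% of its change in bond order at the boat transition state, and C7-C9 stands at 56% of its change in bond order. On the chair path, C6-C2 stands at 68% of its change in bond order at the chair transition state, and C7-C9 stands at 31% of its change in bond order. C6-C2 is further along than C7-C9 at the chair transition state. How evenly do the two bonds move in each path? The synchronicity at the boat transition state, 0.88, is larger than that at the chair transition state, 0.63.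

Does the share of C6-C2 at the transition state go along with the barrier?

In this pair the lower barrier in electronic energy above the reactant at its lowest located minimum at ωB97M-V/def2-TZVP//B3LYP-D3(BJ)/def2-SVP in the gas phase goes with the larger share of its change in bond order that C6-C2 has made at the transition state.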